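`COC[N:9]=[N+:1]=[N-:3].C[C:8]1=[CH:6]C1`

Which bonds change when an azide meets a three-membered carbon ring with a double bond, and how high is the barrier of that step?

The ring of atoms in which the bonds change has five members at the saddle point, N9, N1, N3, C6 and C8, and the reaction that holds them is `COC[N:9]=[N+:1]=[N-:3].C[C:8]1=[CH:6]C1>>COC[N:9]1[N:1]=[N:3][C@H:6]2C[C@@:8]12C`.

As drawn, from left to right, this step is a 1,3-dipolar cycloaddition of an azide to an alkene.

The azide is methoxymethyl azide. Its chain of three nitrogens starts at N9, which bears the methylene carbon of the methoxymethyl group, and the methoxy oxygen stands on that carbon. N1, in the middle of the chain, carries the formal positive charge, and the terminal N3 carries the formal negative charge. N9-N1 and N1-N3 are both drawn as double bonds. The alkene is a cyclopropene. Its double bond is C8-C6, and a methylene carbon bonded to both of these atoms closes the three-membered ring. C8 bears a methyl group, and C6 bears one hydrogen.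

The two ends of the azide chain bond to the two ends of the double bond. Two bonds form: N9-C8 joins N9 to the methyl-bearing carbon, and N3-C6 joins the terminal nitrogen to the carbon with the hydrogen. N9-N1 drops to a single bond. C8-C6 drops to a single bond and remains part of the three-membered ring. N1-N3 is drawn as a double bond on both sides of the arrow.

The product is bicyclic: a new ring runs through N9, N1, N3, C6 and C8 and shares C8-C6 with the three-membered ring. The formal charges are gone, N9 now bears the methoxymethyl group and three single bonds in all, C8 bears four bonds to non-hydrogen atoms, and C6 and C8 are both stereocentres as drawn.

Both barriers count from the separated molecules, at B3LYP-D3(BJ)/def2-SVP, with geometries and harmonic frequencies of that level, as ideal gases at 298.15 K and 1 atm each; in this class two molecules meet at the saddle point.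

From electronic to Gibbs free energy a barrier adds three changes: zero-point energy, thermal enthalpy, and entropy times minus the temperature.

A correction of +13.4 kcal/mol leads from 9.4 kcal/mol in electronic energy to 22.8 kcal/mol in free energy.

Two molecules become one unit at the saddle point, so free motion turns into vibration: the entropy term alone comes to +13.1 kcal/mol.

470 reactions counted for the class: a median correction of +13.9 kcal/mol, four in five between +12.9 kcal/mol and +15.1 kcal/mol; here it lies inside that range.

What to try on a further reaction of the class: add 13.9 kcal/mol, allow a margin of 1.2 kcal/mol; at least four cases in five stayed inside that.

Here: 9.4 kcal/mol plus 13.9 kcal/mol makes 23.3 kcal/mol, against 22.8 kcal/mol computed: 0.5 kcal/mol apart, inside the margin.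

How often such an estimate holds was counted on some computed cases of the class; for further cases it may hold less often.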